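`N#C/[CH:7]=[CH:3]\[CH:6]=[CH2:2].O=C[CH:4]=[CH2:1]`

Student: How high is the barrier when these two molecules close up to a ring, and what does the transition state look like?

Let us begin where somebody begins who has only the drawings. The forecaster thought of a ring-forming addition in which both new bonds would be made through a single transition state. It reasoned that the cyano group on C7 should leave the four-carbon unit short of electrons, and that the formyl group on C4 should do the same to the alkene. The forecaster concluded that neither molecule would hand electron density to the other with ease, so the stabilising charge transfer should be weak. It argued further that the cyano group would have to point to the inner side of the reactive conformer, so that this conformer should already cost something. The exo arrangement with the s-cis formyl group was expected to add a further cost. From all this the forecaster expected a barrier above that of an unsubstituted four-carbon unit with the same alkene.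

On the two new bonds the forecaster reasoned that they should be unequal. C7-C4 joins the two carbons that bear the groups, and the forecaster expected it to be the longer one. C2-C1 joins the two methylene ends, and the forecaster expected it to be the shorter one. The forecaster judged that both distances would still be well away from single-bond lengths and that the bond alternation would be only partly evened out, so the transition state should be central.

Now the structures themselves, with names for the two molecules: partner A is `[CH2:2]=[CH:6]/[CH:3]=[CH:7]\C#N`, which bears C2, C3, C6 and C7, and partner B is `[CH2:1]=[CH:4]C=O`, which bears C1 and C4. The whole change reads `N#C/[CH:7]=[CH:3]\[CH:6]=[CH2:2].O=C[CH:4]=[CH2:1]>>N#C[C@@H:7]1[CH:3]=[CH:6][CH2:2][CH2:1][C@@H:4]1C=O`. Two bonds form, C2-C1 and C7-C4, and the product `N#C[C@@H:7]1[CH:3]=[CH:6][CH2:2][CH2:1][C@@H:4]1C=O` holds a six-membered ring. Within the four-carbon unit C6-C3 rises to a double bond, while C2-C6 drops to a single bond and C3-C7 drops to a single bond. In the alkene C1-C4 drops to a single bond. At the transition state the reacting atoms form a ring of six atoms, in the exo, s-cis shape.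

Take the geometry of that saddle point, one bond at a time. Between the methylene ends the optimised structure has C2-C1 at 2.03 Å at the transition state. The forecast of 2.12 Å for C2-C1 is 0.09 Å longer than the calculated value and counts as a hit. The bond between the two substituted carbons comes next, and here the calculation finds C7-C4 at 2.64 Å. For this distance, the forecast of 2.30 Å for C7-C4 is 0.34 Å shorter than the calculated value.

Then your question about the height. A word on conventions is needed at this point: what follows is enthalpy at ωB97M-V/def2-TZVP on geometries from B3LYP-D3(BJ)/def2-SVP in the gas phase wherever nothing else is named, with each barrier counted from the separated molecules. On the geometry level itself the climb comes out as a 16.0 kcal/mol barrier in electronic energy above the separated molecules at B3LYP-D3(BJ)/def2-SVP in the gas phase. That number can be taken apart into what each molecule pays and what they get back: the 20.3 kcal/mol of electronic energy to distort partner A, the 10.7 kcal/mol of electronic energy to distort partner B and the electronic interaction energy of -15.0 kcal/mol between them add up to the barrier of 16.0 kcal/mol in electronic energy above the separated molecules at B3LYP-D3(BJ)/def2-SVP in the gas phase. The answer to your question is then a 25.0 kcal/mol barrier in enthalpy above the separated molecules at ωB97M-V/def2-TZVP//B3LYP-D3(BJ)/def2-SVP in the gas phase. As to this height, the blind forecast of 27.5 kcal/mol for the barrier in enthalpy above the separated molecules at ωB97M-V/def2-TZVP//B3LYP-D3(BJ)/def2-SVP in the gas phase lies 2.5 kcal/mol over the calculated value.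

What remains is how far the bonds have come at the top. For that we count bond orders, and the charges are IAO charges and the bond orders are of Wiberg's kind, in the IAO basis, at B3LYP-D3(BJ)/def2-SVP. By this count C2-C1 has made 48% of its change in bond order at the transition state, and C7-C4 has made 22% of its change in bond order. On average the two forming bonds stand at 35% of their change in bond order. On the place of the saddle point along the path, the blind forecast that the transition state would be central does not hold: the transition state is early.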